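The 4-bromophenyl member: `FC(F)[CH2:4][OH:9].C[C:6](C)=[N:5]c1ccc(Br)cc1>>FC(F)[CH:4]=[O:9].C[CH:6](C)[NH:5]c1ccc(Br)cc1`

The ethyl member: `FC(F)[CH2:4][OH:9].CC[N:5]=[C:6](C)C>>FC(F)[CH:4]=[O:9].CC[NH:5][CH:6](C)C`

Read from left to right, both reactions drawn here are of one class: each is an uncatalysed transfer of two hydrogens from an alcohol to an imine.

The single change between the two structures is the group on N5. The 4-bromophenyl member has a benzene ring bonded to N5 through one ring carbon, with bromine on the ring carbon opposite. The ethyl member has an ethyl group bonded there. Either way, the group sits directly on a reacting atom: N5 takes up a hydrogen in the reaction, and its bond to the group stays intact from start to end.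

The alcohol is the same in both members. C4 holds O9, H4, a second hydrogen and a difluoromethyl group, and O9 carries H9. In each imine, N5 is double-bonded to C6, and C6 carries two methyl groups.

Two bonds break and two form, the same ones in both members. H4-C4 breaks and H4-C6 forms, moving H4 from the alcohol carbon to the imine carbon. O9-H9 breaks and H9-N5 forms, moving H9 from oxygen to nitrogen. C4-O9 rises to a double bond, and C6-N5 drops to a single bond.

Both members give the same aldehyde, with C4 double-bonded to O9 and still carrying its difluoromethyl group. The second product is a secondary amine: N5 holds the former H9, its own group and C6, and C6 holds the former H4 and the two methyl groups, which makes an isopropyl group on nitrogen.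

Electronic energy and the gas phase apply to every barrier here; a barrier means, for both members, the height above the separated molecules; which barrier is the lower is said only for gaps over 1.0 kcal/mol; the geometries come from B3LYP-D3(BJ)/def2-SVP for both levels.

The 4-bromophenyl member comes to a barrier of 16.2 kcal/mol at B3LYP-D3(BJ)/def2-SVP, the ethyl member to one of 13.3 kcal/mol; between the two lies a gap of 2.9 kcal/mol, the ethyl member being the lower.

The 4-bromophenyl member's barrier stands at 23.8 kcal/mol and the ethyl member's at 19.8 kcal/mol at B3LYP-D3(BJ)/def2-TZVP, a gap of 4.0 kcal/mol with the ethyl member as the lower.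

The change from B3LYP-D3(BJ)/def2-SVP to B3LYP-D3(BJ)/def2-TZVP moves the 4-bromophenyl member's barrier by +7.6 kcal/mol and the ethyl member's by +6.5 kcal/mol; the ethyl member's barrier less the 4-bromophenyl member's makes a gap of -2.9 kcal/mol before the change and of -4.0 kcal/mol after, a move of 1.1 kcal/mol.

Among 192 counted pairs that 189 reactions of the class form, the same change of level moves a barrier by 5.8 kcal/mol in the median and a pair's gap by 0.3 kcal/mol, sizes without sign; eight of ten gaps move by 0.8 kcal/mol or less; of the 103 pairs with a called gap at B3LYP-D3(BJ)/def2-SVP the order is the same at B3LYP-D3(BJ)/def2-TZVP for 87, the other way round for none and too close to call for 16; this pair is among those counted.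

Where a further pair of the class comes in, the gap at B3LYP-D3(BJ)/def2-TZVP is estimated as the gap at B3LYP-D3(BJ)/def2-SVP, plus or minus 0.8 kcal/mol in eight cases of ten; a barrier by itself moves by 5.8 kcal/mol in the median, at least twice as far as a gap (0.3 kcal/mol); what is counted is what the change of level does to a pair's gap, not the error of either level.

For this pair the gap's move is 1.1 kcal/mol: beyond the 0.8 kcal/mol that covers eight cases of ten; the ethyl member has the lower barrier at B3LYP-D3(BJ)/def2-SVP and at B3LYP-D3(BJ)/def2-TZVP alike: the order holds.

How often such an estimate holds was counted on some computed cases of the class; for further cases it may hold less often.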